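Which bonds change in this step, and what sits on the atoms that carry them?

Start with the drawing, with its atoms labelled: `O=C(C(F)(F)F)[C:6]1([N+:1](=[O:9])[O-:3])CCC[CH2:7]1>>O=C(C(F)(F)F)[C:6]1=[CH:7]CCC1.[N:1](=[O:9])[OH:3]`. The step drawn here, read from left to right, is a five-centre loss of nitrous acid from a nitroalkane.

C6 carries two groups beside its two ring bonds: a carbonyl group whose carbon bears the trifluoromethyl group, and the nitro group, attached through N1. As drawn, N1 has a positive formal charge, a double bond to O9 and a single bond to O3, and O3 has a negative formal charge. C7 is the ring methylene next to C6, and H7 is one of its two hydrogens. The ring of the reactant is a cyclopentane.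

The product side holds two molecules with no formal charges. One is a cyclopentene that has the carbonyl group on C6, and here C7-C6 rises to a double bond. The other is nitrous acid, with N1 doubly bonded to O9 and singly bonded to O3. One bond forms, H7-O3, and two break, H7-C7 and C6-N1. H7 passes from C7 to O3, and N1 leaves C6 with both of its oxygens.

The geometries come from B3LYP-D3(BJ)/def2-SVP and stay the same at both levels; the comparison is of electronic energies in the gas phase; each reaction energy is taken between the separate, relaxed molecules of the two sides. For this step the calculation gives a reaction energy of 18.0 kcal/mol at B3LYP-D3(BJ)/def2-SVP and of 9.6 kcal/mol at B3LYP-D3(BJ)/def2-TZVP, a shift of -8.4 kcal/mol. Among the 94 steps counted for this class, the shift has a median of -6.4 kcal/mol, eight of ten from -7.4 kcal/mol to -5.5 kcal/mol; this step is not among those counted; it lies under that span. For a further step in this class, the reaction energy at B3LYP-D3(BJ)/def2-TZVP is estimated as the one at B3LYP-D3(BJ)/def2-SVP less 6.4 kcal/mol, allowing 1.0 kcal/mol, that span's farthest reach from its median; such a margin covers the move from one level to the other and says nothing of the error left at the second. For this step the rule yields 18.0 kcal/mol less 6.4 kcal/mol, that is 11.6 kcal/mol, against 9.6 kcal/mol at B3LYP-D3(BJ)/def2-TZVP; the two values lie 2.0 kcal/mol apart, outside the margin; the rule aside, 8.4 kcal/mol separates the value at B3LYP-D3(BJ)/def2-SVP from the value at B3LYP-D3(BJ)/def2-TZVP.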